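Bonds to make and break in `C/[N:2]=[C:3](\CC#N)[O:1][C:9](C)=O>>C[N:2]([C:3](CC#N)=[O:1])[C:9](C)=O`: N2-C9 has to form and O1-C9 has to break. The step drawn here, read from left to right, is a Mumm rearrangement. On the left stands an open-chain isoimide. Its central carbon, C3, has three partners: N2 through a double bond, O1 through a single bond, and a cyanomethyl group, which is a methylene carbon carrying the cyano group. N2 has two partners, C3 and a methyl group. O1 links C3 to C9, and C9 is the carbonyl carbon of an acetyl group, holding a methyl group and a doubly bonded oxygen of its own. In this molecule N2 and C9 are separated by the two atoms C3 and O1. On the right stands an imide. N2 has three partners there, the methyl group, C3 and C9, each through a single bond. C9 passes from O1 to N2, taking its methyl group and its oxygen along. O1 has C3 as its one partner on the right. C3-O1 rises to a double bond, and C3-N2 drops to a single bond. N2 thus carries two carbonyl carbons, C3 with the cyanomethyl group and C9 with a methyl group. The geometries come from B3LYP-D3(BJ)/def2-SVP and stay the same at both levels; reaction energies are differences between the reactant and the product, each at its lowest located minimum; electronic energies in the gas phase are used throughout. This step's reaction energy reads -18.9 kcal/mol at B3LYP-D3(BJ)/def2-SVP and -16.7 kcal/mol at B3LYP-D3(BJ)/def2-TZVP: a shift of +2.2 kcal/mol. In this class, with 147 steps counted, shifts run from +1.2 kcal/mol to +2.8 kcal/mol in eight cases of ten, with a median of +2.1 kcal/mol; among those counted, this step lies inside that span. On a further step of the class, its reaction energy at B3LYP-D3(BJ)/def2-SVP plus 2.1 kcal/mol stands for the one at B3LYP-D3(BJ)/def2-TZVP, with a margin of 0.9 kcal/mol, that span's farthest reach from its median; that margin is on the change of level alone. This step by the rule: -18.9 kcal/mol plus 2.1 kcal/mol comes to -16.8 kcal/mol; the calculation at B3LYP-D3(BJ)/def2-TZVP has -16.7 kcal/mol, a gap of 0.1 kcal/mol, inside the margin.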